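`FC(F)[C:8]#[N+:7][S-:3].CS[CH:2]=[CH2:6]`

Both reactions join the same alkene, `[CH2:6]=[CH:2]SC`, to a chain of S3, N7 and C8. In `FC(F)[C:8]#[N+:7][S-:3]` a difluoromethyl group stands on C8, and in `Fc1ccccc1[C:8]#[N+:7][S-:3]` a 2-fluorophenyl group stands there. The alkene carries a methylthio group on C2 and ends in a methylene group at C6. C8-C6 forms and S3-C2 forms. The varied group thus sits directly on an atom that gains a bond. The product is a five-membered ring, `CS[C@H]1CC(C(F)F)=NS1` for the difluoromethyl member and `CS[C@@H]1CC(c2ccccc2F)=NS1` for the 2-fluorophenyl member.

What should that group do to the barrier? The forecaster reasoned that the sulfur lone pair would push electron density from the alkene into the empty orbital of the dipole. The forecaster expected the difluoromethyl group to lower that orbital through a strong inductive pull at C8. The 2-fluorophenyl group would act mainly by conjugation and should stabilise the starting dipole. Its ring would also have to twist somewhat as the alkene approached. The forecaster concluded that the difluoromethyl member would have the lower barrier, and it guessed a figure for the gap between the two.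

Here barriers are counted from the separated molecules; unless something else is named they are given in electronic energy, in the gas phase, at ωB97M-V/def2-TZVP//B3LYP-D3(BJ)/def2-SVP. The blind forecast that the difluoromethyl member would have the lower barrier holds: the barrier in electronic energy above the separated molecules at ωB97M-V/def2-TZVP//B3LYP-D3(BJ)/def2-SVP in the gas phase for the 2-fluorophenyl member, 10.8 kcal/mol, is higher than that for the difluoromethyl member, 1.6 kcal/mol. On the size of the difference, the blind forecast of 2.5 kcal/mol for the gap by which the difluoromethyl member would lie below the other, both barriers taken in electronic energy above the separated molecules at ωB97M-V/def2-TZVP//B3LYP-D3(BJ)/def2-SVP in the gas phase, came out 6.7 kcal/mol too small.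

What, then, does the exchange at C8 do to the barrier? In the calculation, the barrier in electronic energy above the separated molecules at ωB97M-V/def2-TZVP//B3LYP-D3(BJ)/def2-SVP in the gas phase of the difluoromethyl member lies 9.2 kcal/mol below that of the 2-fluorophenyl member. A second reading comes from the method behind the geometries: the barrier in electronic energy above the separated molecules at B3LYP-D3(BJ)/def2-SVP in the gas phase for the difluoromethyl member, -4.7 kcal/mol, is lower than that for the 2-fluorophenyl member, 4.5 kcal/mol.

What does each transition state look like? For what follows, bond orders are Wiberg bond orders in the IAO basis and charges are IAO charges, at B3LYP-D3(BJ)/def2-SVP. Computed for the pair, the transition state is early in both members. The bond to ask about next is the one at the varied atom, and in the optimised structures C8-C6 at the transition state of the 2-fluorophenyl member, 2.16 Å, is shorter than that bond at the transition state of the difluoromethyl member, 2.23 Å. At the other end of the reacting chain, S3-C2 at the transition state of the 2-fluorophenyl member, 2.97 Å, is shorter than that bond at the transition state of the difluoromethyl member, 3.30 Å.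

Which charges sit on the atoms of the chain? At its carbon end, the charge on C8 at the transition state of the 2-fluorophenyl member, 0.09 e, is more positive than that at the transition state of the difluoromethyl member, 0.06 e. At its sulfur end, the charge on S3 at the transition state of the 2-fluorophenyl member, -0.02 e, is more positive than that at the transition state of the difluoromethyl member, -0.05 e. On the alkene side, the two members are about the same in the charge on C6 and the charge on C2, all at the transition state.

Where does the step end? Computed from one side of the reaction to the other, the reaction energy in electronic energy between the separate, relaxed molecules of the two sides at ωB97M-V/def2-TZVP//B3LYP-D3(BJ)/def2-SVP in the gas phase for the 2-fluorophenyl member, -52.2 kcal/mol, is higher than that for the difluoromethyl member, -63.0 kcal/mol.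

And the C8-C6 distance at the transition state: does it go along with the barrier in this pair?

In this pair the lower barrier in electronic energy above the separated molecules at ωB97M-V/def2-TZVP//B3LYP-D3(BJ)/def2-SVP in the gas phase goes with the longer C8-C6 distance at the transition state.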